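Which bonds go in `C[Si](C)(C)[C:10]1=[CH:7][C@H:3]2[O:4][C:8](=O)[C@@H:6]1[C:11](C(F)F)=[CH:2]2>>C[Si](C)(C)[c:10]1[cH:7][cH:3][cH:2][c:11](C(F)F)[cH:6]1.O=[C:8]=[O:4]`, and what stands on each side of the arrow?

Two bonds have to break, C6-C8 and C3-O4, and no new link between two atoms is drawn.

As drawn, from left to right, this step is a retro-Diels-Alder loss of carbon dioxide from the bicyclic adduct of a 2-pyrone and an alkyne.

The reactant `C[Si](C)(C)[C:10]1=[CH:7][C@@H:3]2[CH:2]=[C:11](C(F)F)[C@H:6]1[C:8](=O)[O:4]2` is a bicycle with two bridgehead carbons, C3 and C6, each carrying one hydrogen. Three bridges of two atoms each join them: C7 and C10, C2 and C11, O4 and C8. On the C3 end these bridges start at C7, C2 and O4; on the C6 end they start at C10, C11 and C8. C10 carries the trimethylsilyl group and is double-bonded to C7. C11 carries the difluoromethyl group and is double-bonded to C2. C8 is the carbonyl carbon of a lactone, bonded to O4 and to an oxygen outside the rings. The carbons C3, C7, C10, C6, C11 and C2 make up a six-membered ring with two double bonds.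

The product side has two molecules. One is `C[Si](C)(C)[c:10]1[cH:7][cH:3][cH:2][c:11](C(F)F)[cH:6]1`, a benzene ring built from those six carbons, with the trimethylsilyl group on C10, the difluoromethyl group on C11, and C6, bearing its hydrogen, between them. The other is `O=[C:8]=[O:4]`, carbon dioxide, made of C8, O4 and the carbonyl oxygen, and in it O4-C8 rises to a double bond. In the ring, C6-C10, C6-C11, C7-C3 and C3-C2 gain double-bond character, while C10-C7 and C11-C2, double in the reactant, become bonds of the benzene ring.

One set of geometries, optimised at B3LYP-D3(BJ)/def2-SVP, serves both levels; the comparison is of electronic energies in the gas phase; by reaction energy is meant the difference between the separate, relaxed molecules of the two sides.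

From B3LYP-D3(BJ)/def2-SVP to ωB97M-V/def2-TZVP this step's reaction energy goes from -43.1 kcal/mol to -39.8 kcal/mol: the reaction energy shifts by +3.3 kcal/mol.

Within the class, over 367 counted steps, the shift has a median of +3.6 kcal/mol, eight of ten from +3.0 kcal/mol to +4.4 kcal/mol; among those counted, this step lies inside that span.

As to a further step of the class, its reaction energy at B3LYP-D3(BJ)/def2-SVP plus 3.6 kcal/mol stands for the one at ωB97M-V/def2-TZVP, usually to within 0.8 kcal/mol, as far as that span reaches from the median; that margin is on the change of level alone.

For this step the rule yields -43.1 kcal/mol plus 3.6 kcal/mol, that is -39.5 kcal/mol, against -39.8 kcal/mol at ωB97M-V/def2-TZVP, 0.3 kcal/mol away, inside the margin.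

How often such an estimate holds was counted on some computed cases of the class; for further cases it may hold less often.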